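Question: how does the step `Clc1cccc([C:3](c2cccc(Cl)c2)=[O+:1][O-:5])c1.[NH3:9]>>Clc1cccc([C:3](c2cccc(Cl)c2)([O:1][OH:5])[NH2:9])c1` run from its reactant end to its product end, and which bonds carry the change at its highest point?

Answer: start with the structures. On the left, C3 carries two aryl rings, each with a chlorine meta to C3, and a double bond to O1. O1 bears a formal positive charge and is joined to O5, a terminal oxygen with a formal negative charge. The partner is ammonia, whose N9 carries three hydrogens, one of them named H9. On the right, C3 has four single bonds: to the two rings, to O1 and to N9. O1 is still joined to O5, and O5 now carries the former H9. N9 keeps two hydrogens. H9 thus passes from N9 to O5, and N9 ends up on C3. O1 has two single bonds on the right, to C3 and to O5, and the drawn product carries no formal charges. Each ring stays as drawn on both sides, chlorine included, so the changes are confined to C3, O1, O5, N9 and H9.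

Two bonds form, C3-N9 and O5-H9, and one breaks, N9-H9. C3-O1 drops to a single bond.

The step drawn here, read from left to right, is an addition of an N-H bond across a carbonyl oxide.

Three things are open: where the highest point lies, how far the bonds have come there, and whether they change together or in sequence.

The level is B3LYP-D3(BJ)/def2-SVP in the gas phase, the energies are given in electronic energy and a barrier is counted from the complex of the two partners, unless something else is named. Bond orders are Wiberg bond orders in the IAO basis and charges are IAO charges.

Where does the transition state lie? The transition state comes at 42% of the stretch of the path in which the bonds change. Look at C3-N9, O5-H9 and N9-H9 there. 42% into the stretch of the path in which the bonds change, the electronic energy at B3LYP-D3(BJ)/def2-SVP in the gas phase stands at 6.6 kcal/mol above the complex of the two partners; C3-N9 is 2.00 Å long (bond order 0.41), O5-H9 is 1.69 Å long (0.16), N9-H9 is 1.07 Å long (0.76). The climb to that point comes out as a 6.6 kcal/mol barrier in electronic energy above the complex of the two partners at B3LYP-D3(BJ)/def2-SVP in the gas phase. Beside it stands a 5.9 kcal/mol barrier in electronic energy above the complex of the two partners at ωB97M-V/def2-TZVP//B3LYP-D3(BJ)/def2-SVP in the gas phase.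

How far along are the three bonds at this point, counted as a group? At the transition state the three forming and breaking bonds stand, on average, at 24% of their change in bond order; under 40% counts as early and over 60% as late, so it is early; the per cent of the stretch measures something else, the place on the way.

The path has a single stage. Do the bonds change together or one after the other? Along the path O5-H9 and N9-H9 change together. And at what point on the path does each of the three bonds reach the middle of its change? C3-N9 has made half of its change by 50% of the stretch of the path in which the bonds change; O5-H9 has made half of its change by 66% of that stretch; N9-H9 has made half of its change by 66% of that stretch.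

Then look once more at C3-N9, O5-H9 and N9-H9. 97% into the stretch of the path in which the bonds change, the electronic energy at B3LYP-D3(BJ)/def2-SVP in the gas phase stands at 24.5 kcal/mol below the complex of the two partners; C3-N9 is 1.50 Å long (bond order 0.98), O5-H9 is 0.99 Å long (0.74), N9-H9 is 1.74 Å long (0.14).

The point at 97% of that stretch is not the path's end: its energy stands 3.6 kcal/mol above the minimum at the product end of the path. For the step as drawn, the calculation gives a -28.1 kcal/mol reaction energy in electronic energy between the minima at the two ends of the path at B3LYP-D3(BJ)/def2-SVP in the gas phase.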